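Start with what is drawn. The reactant `Fc1c(F)c(F)c(/[CH:9]=[CH:2]/[CH:4]=[CH:7]\[CH:6]=[CH2:3])c(F)c1F` is an open chain of six carbons, C9, C2, C4, C7, C6 and C3, carrying three double bonds. C9 bears the pentafluorophenyl ring and one hydrogen. At the other end, C3 is a plain methylene carbon with nothing on it but hydrogens. The four carbons in between each carry one hydrogen. In the product `Fc1c(F)c(F)c([C@H:9]2[CH2:3][CH:6]=[CH:7][CH:4]=[CH:2]2)c(F)c1F` the two chain ends are joined and the aryl group hangs on a ring carbon that has four single bonds.

The bookkeeping is short. C3-C9 forms. C3-C6, C7-C4 and C2-C9 each drop to a single bond. C6-C7 and C4-C2 each rise to a double bond. The drawn product ring has six members and two double bonds.

A forecaster who saw only these structures reasoned as follows. The forecaster thought that conjugation of the aryl group with the chain would steady the open form and make it costlier to twist C9 out of conjugation. It reasoned that the same group should help spread the electron density of the new bond at the top of the climb. The forecaster judged that these two effects would cancel, so the barrier should lie close to that of an unsubstituted triene closing its ring. The forecaster pictured the six electrons moving round a cycle all at once, so the path should run in a single stage over one saddle point. The forecaster argued that swapping a pi bond for a sigma bond would release energy, so the transition state should not be late, and it concluded that central was the place for it.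

Now to the path itself, and a word on conventions: what follows is electronic energy at B3LYP-D3(BJ)/def2-SVP in the gas phase wherever nothing else is named, with each barrier counted from the minimum at the reactant end of the path. Also, the bond orders are of Wiberg's kind, in the IAO basis and the charges are IAO charges.

The thing to watch is the gap between the two chain ends. At the start of the stretch, 4% into the stretch of the path in which the bonds change, the electronic energy at B3LYP-D3(BJ)/def2-SVP in the gas phase stands at 9.8 kcal/mol above the minimum at the reactant end of the path; C3-C9 is 2.74 Å long (bond order 0.07).

Where does the summit lie? In the calculation the transition state comes at 47% of the stretch of the path in which the bonds change. The climb comes out as a barrier of 19.0 kcal/mol in electronic energy above the minimum at the reactant end of the path at B3LYP-D3(BJ)/def2-SVP in the gas phase. A single-point energy on the same geometry yields a barrier of 21.4 kcal/mol in electronic energy above the minimum at the reactant end of the path at ωB97M-V/def2-TZVP//B3LYP-D3(BJ)/def2-SVP in the gas phase.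

Beyond the summit, look again at the same pair of carbons: 73% into the stretch of the path in which the bonds change, the electronic energy at B3LYP-D3(BJ)/def2-SVP in the gas phase stands at 10.6 kcal/mol above the minimum at the reactant end of the path; C3-C9 is 1.97 Å long (bond order 0.77).

That leaves the forecast to be settled. On the height of the climb, the blind forecast of 28.0 kcal/mol for the barrier in electronic energy above the minimum at the reactant end of the path at B3LYP-D3(BJ)/def2-SVP in the gas phase lies 9.0 kcal/mol over the calculated value. The blind forecast that the transition state would be central holds: judged by how far the bond changes have come, the transition state is central. As for the form of the path, the forecast that the path would run in one stage holds: the path runs in one stage.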